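Student: Carbonic acid and propene can close a four-membered ring in two orientations; what do the structures say about each, and how high do the barriers come out?

Look at what sits on the reacting atoms. In `O[C:5](O)=[O:4]` the carbon C5 carries two hydroxyl groups and is doubly bonded to O4. In `C[CH:3]=[CH2:8]` the alkene carbon C3 bears a methyl group and one hydrogen, and C8 is a methylene end with two hydrogens. A ring of four atoms, C3, C8, C5 and O4, is closed in every case, and the fork lies in which alkene carbon goes to which end of the carbonyl group.

In channel 1, `O[C:5](O)=[O:4].C[CH:3]=[CH2:8]>>C[CH:3]1[O:4][C:5](O)(O)[CH2:8]1`, the bond C8-C5 forms and the bond C3-O4 forms, so the methyl-bearing carbon stands next to the ring oxygen in `C[CH:3]1[CH2:8][C:5](O)(O)[O:4]1`. In channel 2 the bond C3-C5 forms and the bond C8-O4 forms, giving `C[C@@H:3]1[CH2:8][O:4][C:5]1(O)O`. Channel 3 makes the same two bonds as channel 2, and its product is drawn as `C[CH:3]1[CH2:8][O:4][C:5]1(O)O`, without a stereo descriptor at C3. These two channels are one and the same reaction, which gives both enantiomers, and any gap between their numbers comes only from the shapes of the structures computed, not from the hand or stereo mark drawn. In each channel C3-C8 drops to a single bond and C5-O4 drops to a single bond.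

From the structures alone, a forecaster reasoned that the alkene would push electron density into C5, and that the alkene carbon left over would carry a developing positive charge. For channel 1 it reasoned that this charge would sit on C3, where the methyl group should support it, and that C5 with its two hydroxyl groups would meet the unsubstituted end of the alkene. For channels 2 and 3 the forecaster expected the charge to land on C8 with no methyl group beside it, so both barriers should lie above that of channel 1. The forecaster thought that channels 2 and 3 should be essentially tied, with channel 2 guessed marginally below.

Now to the three saddle points. A word on terms: by bond order is meant the Wiberg bond order in the IAO basis, by charge the IAO charge, at B3LYP-D3(BJ)/def2-SVP on the data set's geometries. For the two new bonds of channel 1, C8-C5 has made 52% of its change in bond order at the transition state of channel 1, and C3-O4 has made 28% of its change in bond order. Set side by side, at the transition state of channel 1, C3-O4 is less advanced than C8-C5. The alkene carbons there carry -0.41 e on C8 at the transition state of channel 1 and 0.13 e on C3. On its position, the transition state of channel 1 is early.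

In channel 2, C3-C5 has made 46% of its change in bond order at the transition state of channel 2, and C8-O4 has made 35% of its change in bond order. Its alkene carbons carry -0.26 e on C3 and -0.04 e on C8, and the transition state of channel 2 is central. In channel 3, C3-C5 has made 45% of its change in bond order at the transition state of channel 3, and C8-O4 has made 36% of its change in bond order; here too the transition state of channel 3 is central. The ring oxygen can be compared over all three: in rising order of the charge on O4 at the transition state: channel 1, -0.66 e; channel 2, -0.63 e; channel 3, -0.59 e.

Before the energies, the convention: barriers are counted from the separate reactants, each as the data set optimised it on its own; unless something else is named they are given in electronic energy, in the gas phase, at B3LYP-D3/TZVP. The energies are the RGD1 data set's own, at B3LYP-D3/TZVP; the set assigned each saddle point to its reaction with a trained classifier and reports no path followed from any of them at a DFT level; bond orders and charges are ours, at B3LYP-D3(BJ)/def2-SVP on the data set's geometries. On the ranking of the three barriers: the blind forecast that the barriers would rise in the order channel 1, channel 2 and channel 3 holds as far as the calculation tells them apart: in rising order of the barrier in electronic energy at B3LYP-D3/TZVP in the gas phase (above the separate reactants, each as the data set optimised it on its own): channel 1, 46.4 kcal/mol; channel 2, 51.9 kcal/mol, and channel 3, 52.0 kcal/mol, about the same. For the two orientations the calculation gives that the barrier in electronic energy at B3LYP-D3/TZVP in the gas phase (above the separate reactants, each as the data set optimised it on its own) of channel 2 lies 5.5 kcal/mol above that of channel 1. The two sides of each channel can be set against each other as well: in rising order of the reaction energy in electronic energy at B3LYP-D3/TZVP in the gas phase (between the molecules of the two sides, each as the data set optimised it on its own): channel 1, 1.3 kcal/mol; channel 2, 3.8 kcal/mol, and channel 3, 3.8 kcal/mol, about the same.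

One caution on what all this covers. No winner is named among these channels: the data set holds further channels from this reactant that are not told here.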